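`Br[C:6]([CH:4]=[CH2:5])=[CH2:9].O=C1C=CC(=O)[CH:7]=[C:3]1Cl`

Let us put the bonds on the board: C5-C7 forms and C9-C3 forms, and nothing has to break. The diene is `C=CC(=C)Br`, with labels `Br[C:6]([CH:4]=[CH2:5])=[CH2:9]`. C6 carries the bromine, and C5 and C9 are its two methylene ends. The partner is the chloroquinone `O=C1C=CC(=O)C(Cl)=C1`, with labels `O=C1C=CC(=O)[CH:7]=[C:3]1Cl`. C3 carries the chlorine and C7 carries a hydrogen, and each of the two sits next to a carbonyl carbon.

We follow the drawn bonds through. C5-C4 drops to a single bond, C6-C9 drops to a single bond, and C7-C3 drops to a single bond. C4-C6 rises to a double bond. The product is `O=C1C=CC(=O)[C@@:3]2(Cl)[CH2:9][C:6](Br)=[CH:4][CH2:5][C@@H:7]12`, in which a new carbocycle shares its C7-C3 edge with the quinone ring, and the bromine stays on an alkene carbon. At the saddle point the reacting atoms form a ring of six atoms, and the approach is endo.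

Now we need energies, and we fix our convention beforehand: the level is B3LYP-D3(BJ)/def2-SVP in the gas phase and the energies are given in electronic energy, unless something else is named; a barrier is counted from the separated molecules. The saddle point and the minima on both sides of it were optimised there, and every other level we write down is a single point on those structures.

How high is the barrier at the geometry's own level? We write down a barrier in electronic energy above the separated molecules at B3LYP-D3(BJ)/def2-SVP in the gas phase that comes to 7.6 kcal/mol. And what does the step give back? For that the calculation has a reaction energy of -45.2 kcal/mol in electronic energy between the separate, relaxed molecules of the two sides at B3LYP-D3(BJ)/def2-SVP in the gas phase.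

What does each of the other levels say of this one saddle point? We begin with the nearest name on the board, for which we note a barrier in electronic energy above the separated molecules at B3LYP/def2-SVP//B3LYP-D3(BJ)/def2-SVP in the gas phase that comes to 21.6 kcal/mol. As a shift, going from B3LYP-D3(BJ)/def2-SVP to B3LYP/def2-SVP//B3LYP-D3(BJ)/def2-SVP, in electronic energy in the gas phase, raises the barrier, counted from the separated molecules, by 14.0 kcal/mol. Its companion number is a reaction energy of -34.2 kcal/mol in electronic energy between the separate, relaxed molecules of the two sides at B3LYP/def2-SVP//B3LYP-D3(BJ)/def2-SVP in the gas phase.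

Next we change the name of the functional and keep the basis set, and find a barrier in electronic energy above the separated molecules at ωB97X-D/def2-SVP//B3LYP-D3(BJ)/def2-SVP in the gas phase that comes to 12.0 kcal/mol. Here going from B3LYP-D3(BJ)/def2-SVP to ωB97X-D/def2-SVP//B3LYP-D3(BJ)/def2-SVP, in electronic energy in the gas phase, raises the barrier, counted from the separated molecules, by 4.4 kcal/mol.

Then the other basis set under that name, with a barrier in electronic energy above the separated molecules at ωB97X-D/def2-TZVP//B3LYP-D3(BJ)/def2-SVP in the gas phase that comes to 16.4 kcal/mol. For this entry, going from B3LYP-D3(BJ)/def2-SVP to ωB97X-D/def2-TZVP//B3LYP-D3(BJ)/def2-SVP, in electronic energy in the gas phase, raises the barrier, counted from the separated molecules, by 8.8 kcal/mol.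

One name remains on our board, and it comes with a barrier in electronic energy above the separated molecules at ωB97M-V/def2-TZVP//B3LYP-D3(BJ)/def2-SVP in the gas phase that comes to 14.6 kcal/mol. Set against our starting line, going from B3LYP-D3(BJ)/def2-SVP to ωB97M-V/def2-TZVP//B3LYP-D3(BJ)/def2-SVP, in electronic energy in the gas phase, raises the barrier, counted from the separated molecules, by 7.0 kcal/mol.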